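`Brc1ccc([C:5]([CH2:9][CH2:1][CH:3]=[CH2:7])=[CH2:6])cc1`

The structures as drawn place a para-bromophenyl ring on C5. C5 carries the methylene end C6 by a double bond and C9 by a single bond, while C9 is joined to C1, C1 to C3, and C3 to the methylene end C7 by a double bond. The step is `Brc1ccc([C:5]([CH2:9][CH2:1][CH:3]=[CH2:7])=[CH2:6])cc1>>Brc1ccc([C:5](=[CH2:9])[CH2:6][CH2:7][CH:3]=[CH2:1])cc1`. Read from the drawing, C7-C6 forms and C1-C9 breaks. C5-C6 drops to a single bond, C7-C3 drops to a single bond, C9-C5 rises to a double bond and C3-C1 rises to a double bond. The reacting atoms form a ring of six atoms at the transition state, boat in shape.

The step drawn here, read from left to right, is a Cope rearrangement. The molecules on the two sides of this step are the same, though atoms have changed places: the step is degenerate.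

The forecaster reasoned that the eclipsed allyl halves of a boat should cost energy against a chair. The forecaster argued that the aryl group on the central carbon C5 would delocalize radical-like character and should lower the barrier relative to the parent diene. It reasoned that the remote bromine would change little. For the two ends of the step, the forecaster reasoned that the connectivity is identical and that the reaction energy should be close to nil.

For what comes next, unless the sentence names something else, read every energy as electronic energy at ωB97M-V/def2-TZVP on geometries from B3LYP-D3(BJ)/def2-SVP in the gas phase and every barrier as measured from the reactant at its lowest located minimum. The saddle point stands at a barrier of 43.9 kcal/mol above the reactant at its lowest located minimum, in electronic energy at ωB97M-V/def2-TZVP//B3LYP-D3(BJ)/def2-SVP in the gas phase. The blind forecast of 38.0 kcal/mol for the barrier in electronic energy above the reactant at its lowest located minimum at ωB97M-V/def2-TZVP//B3LYP-D3(BJ)/def2-SVP in the gas phase turned out 5.9 kcal/mol too low.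

Zero-point energy is the first correction to consider, and the calculation gives a barrier of 42.8 kcal/mol above the reactant at its lowest located minimum, in electronic energy with zero-point energy at ωB97M-V/def2-TZVP//B3LYP-D3(BJ)/def2-SVP in the gas phase. Enthalpy brings a barrier of 42.3 kcal/mol above the reactant at its lowest located minimum, in enthalpy at ωB97M-V/def2-TZVP//B3LYP-D3(BJ)/def2-SVP in the gas phase. The harmonic treatment of free energy yields a barrier of 44.5 kcal/mol above the reactant at its lowest located minimum, in free energy (harmonic, 1 atm) at ωB97M-V/def2-TZVP//B3LYP-D3(BJ)/def2-SVP in the gas phase.

The treatment of low modes after Grimme places the entropy of each vibration between that of a harmonic oscillator and that of a free rotor, closer to the rotor the softer the vibration, and it keeps zero-point energy and enthalpy harmonic. That treatment yields a barrier of 43.8 kcal/mol above the reactant at its lowest located minimum, in free energy (low modes after Grimme, 1 atm) at ωB97M-V/def2-TZVP//B3LYP-D3(BJ)/def2-SVP in the gas phase. At the other standard state, the harmonic treatment comes to a barrier of 44.5 kcal/mol above the reactant at its lowest located minimum, in free energy (harmonic, 1 M) at ωB97M-V/def2-TZVP//B3LYP-D3(BJ)/def2-SVP in the gas phase. The low-mode treatment there comes to a barrier of 43.8 kcal/mol above the reactant at its lowest located minimum, in free energy (low modes after Grimme, 1 M) at ωB97M-V/def2-TZVP//B3LYP-D3(BJ)/def2-SVP in the gas phase.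

The count can also start elsewhere, and the minimum at the reactant end of the path carries a barrier of 44.0 kcal/mol above the minimum at the reactant end of the path, in electronic energy at ωB97M-V/def2-TZVP//B3LYP-D3(BJ)/def2-SVP in the gas phase.

The step ends in a reaction energy of 2.0 kcal/mol between the minima at the two ends of the path, in electronic energy at ωB97M-V/def2-TZVP//B3LYP-D3(BJ)/def2-SVP in the gas phase. The calculation also has a reaction energy of 1.8 kcal/mol between the minima at the two ends of the path, in electronic energy at B3LYP-D3(BJ)/def2-SVP in the gas phase. The other count yields a reaction energy of 0.0 kcal/mol between the reactant and the product, each at its lowest located minimum, in electronic energy at ωB97M-V/def2-TZVP//B3LYP-D3(BJ)/def2-SVP in the gas phase. The blind forecast of 0.5 kcal/mol for the reaction energy in electronic energy between the reactant and the product, each at its lowest located minimum at ωB97M-V/def2-TZVP//B3LYP-D3(BJ)/def2-SVP in the gas phase turned out 0.5 kcal/mol too high, which counts as a hit.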